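How high is the barrier of the step `FC(F)(F)c1cccc([C:6]2=[CH:9][CH2:1]O[CH2:8]2)c1>>FC(F)(F)c1cccc(-[c:6]2[cH:9][cH:1]o[cH:8]2)c1.[H][H]`, and how far does that barrier depend on the kind of calculation behind it? Both carbons that lose hydrogen stand directly on the ring oxygen of the reactant `FC(F)(F)c1cccc([C:6]2=[CH:9][CH2:1]O[CH2:8]2)c1`: C1 is a methylene carbon bearing H1 and a second hydrogen, and C8 is a methylene carbon bearing H8 and a second hydrogen. The ring oxygen is the one atom between them on the short way round. On the other way round lie the two alkene carbons, joined by the double bond C9-C6. C9 stands next to C1 and bears one hydrogen. C6 stands next to C8, bears no hydrogen and carries a benzene ring, and that benzene ring holds a trifluoromethyl group meta to C6. The step drawn here, read from left to right, is a loss of dihydrogen from a five-membered ring (a 1,4-elimination across the ring). Two bonds to hydrogen break, H1-C1 and C8-H8, and the two hydrogens they release join in the new bond H1-H8, which gives the dihydrogen `[H][H]`. In the ring, C1-C9 gains double-bond character, C6-C8 rises to a double bond, and C9-C6 drops to a single bond. The product `FC(F)(F)c1cccc(-[c:6]2[cH:9][cH:1]o[cH:8]2)c1` is a furan with its two double bonds new, and C1 and C8 now bear one hydrogen each. Geometries from B3LYP-D3(BJ)/def2-SVP; on them electronic energies in the gas phase, barriers from the reactant at its lowest located minimum. At M06-2X/def2-TZVP this step's barrier is 55.8 kcal/mol, at ωB97M-V/def2-TZVP 54.1 kcal/mol: a move by -1.7 kcal/mol. In its class, 266 steps computed alike, the same change comes to -1.1 kcal/mol in the median and to between -1.7 kcal/mol and -0.9 kcal/mol in eight of ten: this step lies at the lower edge of that span. For a next step of this class computed alike, add the class's median to its barrier at M06-2X/def2-TZVP and allow 0.6 kcal/mol either way for the barrier at ωB97M-V/def2-TZVP: eight of ten or more of the counted steps lay inside. Left as it stands, this step's 55.8 kcal/mol at M06-2X/def2-TZVP lies 1.7 kcal/mol from its barrier at ωB97M-V/def2-TZVP; once the median is added the distance is 0.6 kcal/mol (the sum: 54.7 kcal/mol): within the allowance. The 266 steps counted include this step.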